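Which bonds change in `CC[C:1]#[N+:9][CH2-:7].C[CH:2]=[O:8]>>CC[C:1]1=[N:9][CH2:7][O:8][C@H:2]1C`, and what correction links the two reaction energies of this step? On the reactant side, C1 of `[CH2-:7][N+:9]#[C:1]CC` carries an ethyl group and is triply bonded to N9, which bears a formal positive charge; C7, the methylene end on N9, bears a formal negative charge. In `C[CH:2]=[O:8]`, C2 carries a methyl group and a hydrogen and is doubly bonded to O8. The step drawn here, read from left to right, is a 1,3-dipolar cycloaddition of a nitrile ylide to a carbonyl group. Two bonds form: C1-C2 joins the ethyl-bearing carbon to the carbonyl carbon, and C7-O8 joins the methylene end to the carbonyl oxygen. C2-O8 drops to a single bond. The triple bond of the ylide appears in the product as a double bond, and both formal charges are gone. The product `CC[C:1]1=[N:9][CH2:7][O:8][C@H:2]1C` is one neutral molecule with a five-membered ring of three carbons, one nitrogen and one oxygen. C2 is now a stereocentre, drawn with one configuration. In this class two molecules become one; both reaction energies are taken between the separate, relaxed molecules of the two sides, the reactant side's energy being taken off the product side's; the level is B3LYP-D3(BJ)/def2-SVP in the gas phase, for geometries and harmonic frequencies too; free energies are for ideal gases at 298.15 K, each species at 1 atm. This step's reaction energy is -56.8 kcal/mol in electronic energy and -37.4 kcal/mol in free energy: a correction of +19.4 kcal/mol. By itself the entropy term is +14.8 kcal/mol: of two molecules' translation and rotation only one molecule's is left in the product; beside the entropy term stands +4.6 kcal/mol of zero-point energy and thermal enthalpy. Class aside, over 22,021 computed steps in which two molecules become one, none larger than 28 non-hydrogen atoms, the correction has a median of +18.1 kcal/mol, and four in five lie between +16.1 kcal/mol and +19.7 kcal/mol; so a step of no known class is estimated by its electronic reaction energy plus 18.1 kcal/mol, with 2.0 kcal/mol as the margin. The margin is too narrow for some kinds of joining, though, whose correction is only about 15 kcal/mol. Within the class, over 51 counted steps, the correction has its median at +19.9 kcal/mol; +18.4 kcal/mol to +20.6 kcal/mol holds four of five; this step's own correction lies inside that range. To estimate the reaction energy in free energy of a further step of this class, add 19.9 kcal/mol to its electronic reaction energy and allow 1.5 kcal/mol, as far as that range reaches from the median; a margin here is on the correction alone, not on the reaction energy's own accuracy. For this step the coarser estimate is -38.7 kcal/mol, the computed value -37.4 kcal/mol: 1.3 kcal/mol away, inside the coarser rule's margin of 2.0 kcal/mol. The class's rule yields -56.8 kcal/mol plus 19.9 kcal/mol, that is -36.9 kcal/mol, and leaves 0.5 kcal/mol to the computed -37.4 kcal/mol: inside the class's margin of 1.5 kcal/mol; of the two the class's rule lands nearer.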